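`C=C/[CH:7]=[C:6](CC)\[CH:8]=[CH:3]/[CH3:5]>>C=C[CH2:7]/[C:6](CC)=[CH:8]\[CH:3]=[CH2:5]`

`C=C/[CH:7]=[C:6](c1ccc(O)cc1)\[CH:8]=[CH:3]/[CH3:5]>>C=C[CH2:7]/[C:6](c1ccc(O)cc1)=[CH:8]\[CH:3]=[CH2:5]`

The pair shown is made of two reactions of a single class: from left to right as drawn, a [1,5]-sigmatropic hydrogen shift each time.

One group separates the two: on C6 the ethyl member carries an ethyl group, and the 4-hydroxyphenyl member carries a 4-hydroxyphenyl group in that place. On the left-hand side of each reaction stands an open-chain triene, with a vinyl group on C7, double bonds at C6-C7 and C3-C8, and a methyl group at the end of the chain, made up of C5, H5 and two other hydrogens. On the right-hand side stands an open-chain diene running from C6 to C5, with a methylene end at C5. C7 is now a methylene carbon that joins the vinyl group to C6.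

The bond changes are the same in both members. H5-C7 is a new bond on the right-hand side, and H5-C5 is gone. C5-C3 rises to a double bond, and so does C8-C6. C3-C8 drops to a single bond, and so does C6-C7.

The changed group sits directly on C6 on both sides, and C6 is one of the atoms whose bonds change. On the left-hand side C6 is double-bonded to C7, and on the right-hand side to C8. C7, which holds the former H5 on the right-hand side, is next to C6, and C5, which holds H5 on the left-hand side, lies three bonds along the chain from it. In the 4-hydroxyphenyl member the hydroxyl group stands on the ring carbon opposite the one bonded to C6.

The structures of reactants and products were optimised once, in the gas phase, and both media use them; which member has the lower, that is the more negative, reaction energy is said only for differences above 1.0 kcal/mol; for both members the reaction energy is taken between the reactant and the product, each at its lowest located minimum, right-hand side less left-hand side; the reaction energies compared are electronic ones, from the single level B3LYP-D3(BJ)/def2-SVP.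

Taken in the gas phase, the reaction energy is 4.3 kcal/mol in the ethyl member's case and 5.7 kcal/mol in the 4-hydroxyphenyl member's; the two differ by 1.4 kcal/mol, with the ethyl member the lower.

The ethyl member's reaction energy in a conductor-like polarizable continuum model of acetonitrile amounts to 3.9 kcal/mol, the 4-hydroxyphenyl member's to 4.7 kcal/mol: too close to call, the difference being 0.8 kcal/mol.

Run the 4-hydroxyphenyl member's reaction forwards and the ethyl member's backwards, on paper: the energy of that exchange is the 4-hydroxyphenyl member's reaction energy less the ethyl member's.

On going from the gas phase to the conductor-like model of acetonitrile the reaction energy of the ethyl member shifts by -0.4 kcal/mol, the one of the 4-hydroxyphenyl member by -1.0 kcal/mol; the difference reads +1.4 kcal/mol in the gas phase and +0.8 kcal/mol in the conductor-like model of acetonitrile and so changes by 0.6 kcal/mol.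

For 146 pairs from 105 reactions of the class, by size, reaction energies shift by 0.4 kcal/mol in the median and differences change by 0.3 kcal/mol; eight in ten differences change by no more than 0.7 kcal/mol; a lower member can be named in the gas phase in 81 pairs: in the conductor-like model of acetonitrile the same member is lower in 62, the other in none, and the call is too close in 19; this pair is part of that count.

In the case of one more pair from this class, estimate the difference in the conductor-like model of acetonitrile by the one in the gas phase; eight times out of ten the two lie within 0.7 kcal/mol; of the 81 ranked pairs the ranking survives in 62; the 0.3 kcal/mol of a difference compares with 0.4 kcal/mol for a reaction energy on its own: larger, though not double; the counts compare one setting with the other and give no verdict on the continuum model.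

This pair's own difference changes by 0.6 kcal/mol between the two settings, within the rule's 0.7 kcal/mol; the ethyl member lies lower in the gas phase, while in the conductor-like model of acetonitrile no lower member can be named.

How often such an estimate holds was counted on some computed cases of the class; for further cases it may hold less often.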